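This molecule has two ring systems, a piperidine and a benzimidazole carrying a chlorine, and a chain of one methylene and one amide joins them. `N(C(=O)c1cc(cc2c1nc[nH]2)Cl)[CH2:3][CH:1]1[CH2:6][CH2:4][N:5]([CH2:8][CH2:2]1)[CH2:7]C(C)C` The amide carbonyl sits on the benzene half of the benzimidazole, on the carbon next to the fusion carbon that bears the ring nitrogen without hydrogen. C3 ties the amide nitrogen to C1 of the piperidine, and an isobutyl group hangs from N5 through C7. C1 and N5 stand opposite each other across the ring, and the atoms that move are the ring atoms C4, C6, C1, C2, C8 and N5. What happens here is a piperidine ring passing out of its chair. In the chair, C3 on C1 is equatorial and C7 on N5 is axial. The path starts from this chair, which need not be the lower one. Both energies and geometries were taken from a neural network potential, OrbMol v2. The two minima are a chair and a twist-boat.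

The forecaster began from the isobutyl group on N5, taking this chair to be strained, with C7 pressing on the axial hydrogens of C6 and C2. Energies counted from such a strained minimum were expected to come out below those of an unsubstituted ring of this kind. Toward the transition state, the ring torsions were thought to eclipse while the contacts at C7 eased as the group swung outward, and the nitrogen, with a lone pair in place of a hydrogen, was held to pay less for its torsions than a carbon. The arm on C1 was expected to stay pseudo-equatorial and add little. The amide hydrogen was pictured as held by the neighbouring benzimidazole ring nitrogen, too locked to reach across to N5, which left only faint dispersion help from the side chain. In the twist-boat, the isobutyl group was thought to sit outward and win back most of the axial penalty, leaving the end only a little above the start.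

Counting starts at the starting form, with gas-phase electronic energy, if nothing else is said. The path takes a climb of 8.5 kcal/mol in electronic energy to the saddle point, and the thermal correction gives a barrier of 8.7 kcal/mol in free energy at 298 K, low modes after Grimme. The path started from a single starting conformer. Two geometric readings come next. At the transition state the sum of the three bond angles at N5 comes to 339°; it is about 335° in the chair and about 335° in the twist-boat. The total pucker of the ring reads 0.55 Å in the transition state, against 0.54 Å in the chair and 0.76 Å in the twist-boat. The energy of the end form follows. The end lies 3.8 kcal/mol above the start in electronic energy. In free energy at 298 K, end minus start is 3.6 kcal/mol. The end form keeps a return barrier of 4.7 kcal/mol in electronic energy. The potential was built to copy ωB97M-V/def2-TZVPD. The guess of 8.5 kcal/mol for the barrier in electronic energy met the computed value. For the end minus the start in electronic energy the guess was 3.5 kcal/mol, 0.3 kcal/mol too low. Other ways out of this chair, and the other chair, were not computed.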